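Which bonds change in this step, and what is attached to the atoms that react?

Let us take the drawing slowly and begin with the groups on the reacting atoms in `CO[C:6]([O:7][CH2:8][C:9]([Si](C)(C)C)=[CH2:4])=[S:3]>>CO[C:6](=[O:7])[S:3][CH2:4][C:9]([Si](C)(C)C)=[CH2:8]`: C6 carries a methoxy group, and C9 carries a trimethylsilyl group.

The step drawn here, read from left to right, is a [3,3] rearrangement of an O-allylic thiono compound to the S-allylic thiolo compound, drawn as one step.

On the left stands a thionocarbonate. Its central carbon, C6, has a double bond to sulfur S3 and a single bond to oxygen O7. From O7 the chain runs through the methylene carbon C8 to C9, and C9 is doubly bonded to the terminal methylene carbon C4. On the right stands a thiolocarbonate, with its chain on sulfur. S3-C4 forms, and it is the new bond on the product side. O7-C8 breaks, which leaves C6 as the one partner of O7. C6-O7 rises to a double bond, and S3-C6 drops to a single bond. In the chain, C8-C9 rises to a double bond, and C9-C4 drops to a single bond. C4, a methylene end on the left, is the carbon attached to sulfur on the right, and C8 is the terminal methylene carbon of the product.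

The two levels differ in how the energy is computed, not in the structures: the geometries are those of B3LYP-D3(BJ)/def2-SVP; by reaction energy is meant the difference between the reactant and the product, each at its lowest located minimum; all energies are electronic energies in the gas phase.

For this step the calculation gives a reaction energy of -14.2 kcal/mol at B3LYP-D3(BJ)/def2-SVP and of -16.3 kcal/mol at B3LYP-D3(BJ)/def2-TZVP: a shift of -2.1 kcal/mol.

For this class (367 counted steps), the same change of level shifts the reaction energy by -2.3 kcal/mol in the median, by -2.7 kcal/mol to -1.8 kcal/mol in eight of ten; among those counted, this step lies inside that span.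

With a further step of this class in hand, the reaction energy at B3LYP-D3(BJ)/def2-TZVP is estimated as the one at B3LYP-D3(BJ)/def2-SVP less 2.3 kcal/mol, allowing 0.5 kcal/mol (how far that span reaches from its median); the margin is on the shift between the two levels alone, not on how accurate either level is.

Worked on this step, -14.2 kcal/mol less 2.3 kcal/mol makes -16.5 kcal/mol, against -16.3 kcal/mol at B3LYP-D3(BJ)/def2-TZVP; the two values lie 0.2 kcal/mol apart, inside the margin; the rule aside, 2.1 kcal/mol separates the value at B3LYP-D3(BJ)/def2-SVP from the value at B3LYP-D3(BJ)/def2-TZVP.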